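The bonds to be made and broken are named by the labels of the reaction `COC(=O)C[C:7]1=[CH:8][CH:9]=[CH:3][C@:1]1(C)[C:6](=O)OC>>COC(=O)C[C:7]1=[C:1](C)[C@@H:3]([C:6](=O)OC)[CH:9]=[CH:8]1`: C6-C3 forms and C6-C1 breaks. As drawn, from left to right, this step is a [1,5]-sigmatropic shift of an acyl group around a cyclopentadiene ring.

The reactant `COC(=O)C[C:7]1=[CH:8][CH:9]=[CH:3][C@:1]1(C)[C:6](=O)OC` is a cyclopentadiene with the ring carbons C1, C3, C9, C8 and C7 in that sequence around the ring. C1 is the one saturated ring carbon. Beyond its two ring neighbours, C3 and C7, it carries a methyl group and the ester group, whose carbonyl carbon is C6. C6 also bears the carbonyl oxygen and a methoxy oxygen, and both stay on it in this step. C7 carries a side chain: a methylene group joined to a second methyl ester, which is untouched by the bond changes as drawn. C3, C9 and C8 each carry one hydrogen. C8-C7 and C3-C9 are the two ring double bonds of the reactant. In the same step, C8-C7 drops to a single bond and C3-C9 drops to a single bond, while C1-C7 rises to a double bond and C9-C8 rises to a double bond. In the product `COC(=O)C[C:7]1=[C:1](C)[C@@H:3]([C:6](=O)OC)[CH:9]=[CH:8]1`, the five-membered ring is still a cyclopentadiene, and its saturated ring carbon is C3, which bears one hydrogen and the ester group. C1 keeps its methyl group as a carbon of the new C1-C7 double bond, and the stereocentre of the drawn structures now stands at C3.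

Counted from the reactant at its lowest located minimum: electronic energies, gas phase, geometries from B3LYP-D3(BJ)/def2-SVP throughout. This step's barrier reads 28.6 kcal/mol at B3LYP-D3(BJ)/def2-SVP and 29.9 kcal/mol at ωB97M-V/def2-TZVP, a move by +1.3 kcal/mol. Of its class 60 steps are computed alike: for them that move has a median of +2.2 kcal/mol, and eight of ten lie between 0.0 kcal/mol and +3.2 kcal/mol: this step lies inside that span. Add the class's median to a barrier at B3LYP-D3(BJ)/def2-SVP: in eight of ten or more of these steps the sum lay within 2.2 kcal/mol of the barrier at ωB97M-V/def2-TZVP; on a next step of the class allow for as much. This step's own sum, 30.8 kcal/mol, misses its barrier at ωB97M-V/def2-TZVP by 0.9 kcal/mol: within the allowance.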